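`C/[N+:3]([CH2-:7])=[CH:1]\[C:2](C)=O.C[C:5]#[CH:6]`

C1-C6 and C7-C5 are the two bonds to be made in `C/[N+:3]([CH2-:7])=[CH:1]\[C:2](C)=O.C[C:5]#[CH:6]>>C[N:3]1[CH2:7][C:5](C)=[CH:6][C@@H:1]1[C:2](C)=O`, and no bond is drawn as breaking.

The step drawn here, read from left to right, is a 1,3-dipolar cycloaddition of an azomethine ylide to an alkyne.

What are the two molecules? The azomethine ylide is `[CH2-:7]/[N+:3](C)=[CH:1]/[C:2](C)=O`. Its N3 carries the formal positive charge, a methyl group, a single bond to C7 and a double bond to C1. C7 is a methylene end with the formal negative charge. C1 holds one hydrogen and the acetyl group, whose carbonyl carbon is C2. The alkyne is `[CH:6]#[C:5]C`, propyne: C5 bears a methyl group and C6 a hydrogen.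

What is new in `C[C:2](=O)[C@H:1]1[CH:6]=[C:5](C)[CH2:7][N:3]1C`? It has a five-membered ring, made of N3 and four carbons. C6-C5, a triple bond in the alkyne, is a double bond here. The double bond at N3 has become a single bond, and both formal charges are gone. C1 is now a stereocentre, bonded to N3, C2, C6 and one hydrogen. C7 is a ring methylene between N3 and C5.

Electronic energies in the gas phase, barriers from the separated molecules; both levels on geometries from B3LYP-D3(BJ)/def2-SVP. This step's barrier reads 11.3 kcal/mol at B3LYP/def2-SVP and 4.2 kcal/mol at B3LYP-D3(BJ)/def2-SVP, a move by -7.1 kcal/mol. Computed alike, 209 steps of its class show a median move of -8.3 kcal/mol; eight of ten of those steps lie between -10.0 kcal/mol and -6.9 kcal/mol: this step lies inside that span. For a next step computed alike, put the B3LYP-D3(BJ)/def2-SVP barrier at the B3LYP/def2-SVP barrier plus the class's median, allowance 1.7 kcal/mol: for eight of ten or more of the counted steps the allowance was enough. The bare distance between this step's two barriers is 7.1 kcal/mol; the sum with the median is 3.0 kcal/mol, 1.2 kcal/mol the distance left: within the allowance. The 209 steps counted include this step.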